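Which bonds change when this ring gives up two of its hydrogens, and how high is the barrier?

Start with the groups around the reacting atoms. In `C[C:6]1=[CH:3][CH2:5][CH:9]=[C:7](Oc2ccccc2)[CH2:8]1>>C[c:6]1[cH:3][cH:5][cH:9][c:7](Oc2ccccc2)[cH:8]1.[H][H]`, a methyl group sits on C6 and a phenoxy group sits on C7, and both of these carbons are bonded to C8, one of the two ring carbons that give up a hydrogen.

As drawn, from left to right, this step is a loss of dihydrogen from a cyclohexa-1,4-diene to an arene.

The reactant `C[C:6]1=[CH:3][CH2:5][CH:9]=[C:7](Oc2ccccc2)[CH2:8]1` has a ring of six carbons, which runs C6, C3, C5, C9, C7, C8 and back to C6. Its two double bonds are C3-C6 and C7-C9. Two methylene carbons, C5 and C8, separate those double bonds and stand opposite each other in the ring. Their surroundings differ as drawn. The neighbours of C5 are C3 and C9, each of which bears one hydrogen and no other group, whereas the neighbours of C8 are the two substituted carbons. The phenoxy group is joined to C7 through its oxygen and carries an unchanged benzene ring. Neither that ring nor the methyl group has a bond among those that change.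

Each methylene carbon gives up one hydrogen: H5-C5 breaks and C8-H8 breaks. The two departing hydrogens bond to each other, H5-H8 forms, and the molecule `[H][H]` is released. Inside the ring, the four bonds drawn single, C5-C3, C5-C9, C6-C8 and C8-C7, gain double-bond character, while the two drawn double bonds, C3-C6 and C7-C9, give up some of theirs. What is new in the product `C[c:6]1[cH:3][cH:5][cH:9][c:7](Oc2ccccc2)[cH:8]1` is a second benzene ring, in which C5 and C8 each bear a single hydrogen.

Both barriers count from the reactant at its lowest located minimum, at B3LYP-D3(BJ)/def2-SVP, with geometries and harmonic frequencies of that level, as an ideal gas at 298.15 K and 1 atm; in this class one molecule passes through the saddle point. Added here are the changes in zero-point energy and thermal enthalpy and the entropy term, which is minus the temperature times the change in entropy. A correction of -3.6 kcal/mol leads from 48.3 kcal/mol in electronic energy to 44.7 kcal/mol in free energy. Four in five of 74 counted reactions of the class show a correction from -4.3 kcal/mol to -3.5 kcal/mol, median -4.0 kcal/mol; here it lies inside that range. What to try on a further reaction of the class: take off 4.0 kcal/mol, allow a margin of 0.5 kcal/mol; at least four cases in five stayed inside that. For this reaction the median correction gives 44.3 kcal/mol, the computed barrier 44.7 kcal/mol: a gap of 0.4 kcal/mol, inside the margin.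

How often such an estimate holds was counted on some computed cases of the class; for further cases it may hold less often.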